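Which groups sit at the reacting atoms of the thiosulfinate `CCC[CH2:5][S:2][S@:1](C(C)(C)C)=[O:8]`? S1 bears a tert-butyl group and the oxygen O8, and is bonded to S2. S2 is bonded to C5, which carries a propyl chain and two hydrogens, one of them H5.

What does the step make of this molecule? It is drawn as `CCC[CH2:5][S:2][S@:1](C(C)(C)C)=[O:8]>>CCC[CH:5]=[S:2].CC(C)(C)[S:1][OH:8]`.

The step drawn here, read from left to right, is a syn elimination of a thiosulfinate over five centres, giving a thiocarbonyl compound and a sulfenic acid.

Which bonds change? H5-C5 breaks and H5-O8 forms, so the hydrogen passes from carbon to oxygen. S2-S1 breaks as well, which parts the two sulfur atoms. C5-S2 rises to a double bond, and S1-O8 drops to a single bond. At the saddle point the reacting atoms form a ring of five atoms.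

What is new in the products? In the thiocarbonyl compound `CCC[CH:5]=[S:2]`, C5 now bears one hydrogen and S2 has C5 as its sole partner. In the sulfenic acid `CC(C)(C)[S:1][OH:8]`, O8 now bears the former H5.

The geometries come from B3LYP-D3(BJ)/def2-SVP; the barriers, electronic energies in the gas phase, count from the reactant at its lowest located minimum. 17.2 kcal/mol at B3LYP-D3(BJ)/def2-SVP, 27.8 kcal/mol at ωB97M-V/def2-TZVP: this step's barrier moves by +10.6 kcal/mol between the two. In its class the 96 steps computed alike have a median move of +10.6 kcal/mol; eight of ten of those steps lie between +9.5 kcal/mol and +11.8 kcal/mol: this step lies inside that span. Take what B3LYP-D3(BJ)/def2-SVP gives for the barrier of a next step computed alike, add the class's median, and the result estimates the ωB97M-V/def2-TZVP barrier within an allowance of 1.2 kcal/mol: eight of ten or more of the steps counted came within the allowance. This step's own barriers, 17.2 kcal/mol at B3LYP-D3(BJ)/def2-SVP and 27.8 kcal/mol at ωB97M-V/def2-TZVP, differ by 10.6 kcal/mol; adding the median gives 27.8 kcal/mol and leaves 0.0 kcal/mol: within the allowance. This step belongs to the 96 steps counted.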